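Take the reaction as drawn, `CC(C)(C)[C:2](/[CH:1]=[CH:5]\[O:7][C:3](C)=O)=[O:4]>>CC(C)(C)/[C:2](=[CH:1]/[CH:5]=[O:7])[O:4][C:3](C)=O`, and begin with what sits on the reacting atoms. C2 carries a tert-butyl group and a doubly bonded oxygen, O4, so that end of the reactant is a ketone. Beside C2 stands C1, a carbon with one hydrogen, joined by a double bond to C5, which also has one hydrogen. C5 carries O7, and O7 carries an acetyl group through its carbonyl carbon, C3. C3 bears a methyl group and an unlabelled carbonyl oxygen. You are looking at an enol acetate with a tert-butyl ketone on its carbon chain. How do C2 and O7 stand across the C1-C5 double bond? As drawn they are cis, on the same side. Now follow the chain from one oxygen to the other: O4, C2, C1, C5, O7.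

What does the product side tell you? Find the acetyl group: C3 now sits on O4, and O7 is a carbonyl oxygen on C5, which makes that end an aldehyde. So O4-C3 forms and O7-C3 breaks: the acetyl group has passed from one oxygen to the other. And the chain between them? O4-C2 drops to a single bond, C2-C1 rises to a double bond, C1-C5 drops to a single bond, and C5-O7 rises to a double bond. The tert-butyl group stays on C2, and across C2-C1 the oxygen O4 is cis to C5 as drawn. Reactant and product are isomers, each an enol acetate with a carbonyl group at the other end of the chain: a ketone in one, an aldehyde in the other. How high is the barrier to this acetyl transfer?

No structure was relaxed in a solvent: each number there rests on single points at the gas-phase geometries and is set against the gas phase; energies are electronic, at B3LYP-D3(BJ)/def2-SVP, the barrier counted from the minimum at the reactant end of the path; 0.5 kcal/mol or less counts as about the same. For this acetyl transfer the calculation gives a barrier of 12.2 kcal/mol in the gas phase. In acetonitrile the conductor-like model raises the barrier by 0.6 kcal/mol and SMD raises it by 0.3 kcal/mol: the second counts as about the same as in the gas phase. In toluene the conductor-like model raises the barrier by 0.4 kcal/mol and SMD lowers it by 0.1 kcal/mol: both count as about the same as in the gas phase. Between the two solvents in the conductor-like model the barrier differs by 0.2 kcal/mol, which counts as about the same. The charges are IAO charges. The labelled atoms are the acetyl carbon C3, the two oxygens O4 and O7, and the chain carbons C2, C1 and C5, and at them O4-C3 forms, O7-C3 breaks, O4-C2 drops to a single bond, C1-C5 drops to a single bond, C2-C1 rises to a double bond and C5-O7 rises to a double bond. The labelled atoms bear 0.18 e more charge, whatever its sign, at the transition state than at the reactant end of the path. Take 100 steps computed alike whose labelled atoms bear over 0.10 e more charge, signs aside, at the transition state: acetonitrile in the conductor-like model lowers the barrier in 64 of them, leaves it about the same in 20 and raises it in 16; this step is among the 16 with the higher barrier; in SMD acetonitrile leaves this step's barrier about the same.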